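`CC/[CH:5]=[CH:8]/[CH:1]=[CH2:3].O=C[C:4](Cl)=[CH2:2]`

Let us start with the ring of six reacting atoms at the saddle point, C3, C4, C2, C5, C8 and C1, and write the step on the board: `CC/[CH:5]=[CH:8]/[CH:1]=[CH2:3].O=C[C:4](Cl)=[CH2:2]>>CC[C@H:5]1[CH:8]=[CH:1][CH2:3][C@:4](Cl)(C=O)[CH2:2]1`. The step drawn here, read from left to right, is a Diels-Alder reaction. On the left, C5 carries the ethyl group, and the chain runs from C5 through C8 and C1 to the methylene end C3. In the partner, C4 carries chlorine and the formyl group and is double-bonded to the methylene carbon C2. Reading across the arrow, C3-C4 forms and C5-C2 forms, and these are the two new bonds. C1-C8 rises to a double bond. C3-C1, C8-C5 and C4-C2 each drops to a single bond. On the right we have a ring of six carbon atoms, with chlorine and the formyl group on C4 and the ethyl group on C5. The saddle point we are looking at is exo, with the formyl group s-cis to the reacting double bond beside it.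

We optimise the saddle point and the minima on both sides at B3LYP-D3(BJ)/def2-SVP, and every other level is a single point on those geometries. Two questions are open. How high is the barrier at the geometry's own level? And how far from that barrier does each other level stand? Unless something else is named, an energy here is an electronic energy at B3LYP-D3(BJ)/def2-SVP in the gas phase and a barrier is counted from the separated molecules. The calculation gives a barrier of 9.4 kcal/mol at B3LYP-D3(BJ)/def2-SVP in the gas phase, in electronic energy, above the separated molecules. For the step as a whole we have a -45.7 kcal/mol reaction energy at B3LYP-D3(BJ)/def2-SVP in the gas phase, in electronic energy, between the separate, relaxed molecules of the two sides.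

Now let us take one basis set after another. We write a new basis set on the board and ask the same question. The single points yield a barrier of 8.8 kcal/mol at B3LYP-D3(BJ)/6-31G(d)//B3LYP-D3(BJ)/def2-SVP in the gas phase, in electronic energy, above the separated molecules. Across the whole step we find a -45.8 kcal/mol reaction energy at B3LYP-D3(BJ)/6-31G(d)//B3LYP-D3(BJ)/def2-SVP in the gas phase, in electronic energy, between the separate, relaxed molecules of the two sides. With B3LYP-D3(BJ)/def2-SVP as the reference, B3LYP-D3(BJ)/6-31G(d)//B3LYP-D3(BJ)/def2-SVP moves the barrier, counted from the separated molecules, by no more than 0.6 kcal/mol, in electronic energy in the gas phase: the two values count as about the same.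

What does the next basis set give? Here we obtain a barrier of 12.5 kcal/mol at B3LYP-D3(BJ)/def2-TZVP//B3LYP-D3(BJ)/def2-SVP in the gas phase, in electronic energy, above the separated molecules. The two ends of the step are separated by a -38.3 kcal/mol reaction energy at B3LYP-D3(BJ)/def2-TZVP//B3LYP-D3(BJ)/def2-SVP in the gas phase, in electronic energy, between the separate, relaxed molecules of the two sides. With B3LYP-D3(BJ)/def2-SVP as the reference, B3LYP-D3(BJ)/def2-TZVP//B3LYP-D3(BJ)/def2-SVP gives a barrier, counted from the separated molecules, that is 3.1 kcal/mol higher, in electronic energy in the gas phase.

Now we go through the functionals, one after another, on the same structures. The next entry on our board is a barrier of 19.1 kcal/mol at B3LYP/6-31G(d)//B3LYP-D3(BJ)/def2-SVP in the gas phase, in electronic energy, above the separated molecules. Beside it we write a -36.0 kcal/mol reaction energy at B3LYP/6-31G(d)//B3LYP-D3(BJ)/def2-SVP in the gas phase, in electronic energy, between the separate, relaxed molecules of the two sides. With B3LYP-D3(BJ)/def2-SVP as the reference, B3LYP/6-31G(d)//B3LYP-D3(BJ)/def2-SVP gives a barrier, counted from the separated molecules, that is 9.7 kcal/mol higher, in electronic energy in the gas phase.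

One entry remains, and we ask the same two questions of it. The single points provide a barrier of 15.1 kcal/mol at M06-2X/def2-TZVP//B3LYP-D3(BJ)/def2-SVP in the gas phase, in electronic energy, above the separated molecules. For the whole step they provide a -45.1 kcal/mol reaction energy at M06-2X/def2-TZVP//B3LYP-D3(BJ)/def2-SVP in the gas phase, in electronic energy, between the separate, relaxed molecules of the two sides. With B3LYP-D3(BJ)/def2-SVP as the reference, M06-2X/def2-TZVP//B3LYP-D3(BJ)/def2-SVP gives a barrier, counted from the separated molecules, that is 5.7 kcal/mol higher, in electronic energy in the gas phase.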